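Which groups sit at the reacting atoms of `Fc1ccccc1-c1cccc[n:6]1.C[C:5](=[O:4])[O:3][OH:8]>>Fc1ccccc1-c1cccc[n+:6]1[O-:8].C[C:5]([OH:4])=[O:3]`?

The nitrogen N6 is a member of a pyridine ring and bears no group of its own. On the ring carbon beside N6 stands a phenyl ring, and that phenyl ring carries fluorine on the carbon beside the link between the two rings. The second molecule is peracetic acid. Its carbon C5 bears a methyl group, a double bond to O4 and a single bond to O3. O3 is bonded to O8, and O8 carries H8 at the end of the chain.

As drawn, from left to right, this step is an oxidation of a pyridine at nitrogen to its N-oxide by a peracid.

Which bonds are lost? Two bonds break, O8-O3 and O8-H8, both within the peracid. O8 is the atom they share.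

Which bonds are new? Two bonds form: N6-O8 joins the two molecules, and H8-O4 stands within the peracid, so H8 passes from O8 to O4.

What happens at C5? C5-O4 drops to a single bond, and O3-C5 rises to a double bond.

What do the products bear? The pyridine is now an N-oxide: N6 carries a formal positive charge, and O8, bonded to N6 alone, a formal negative charge. The other product is acetic acid, with O3 as its carbonyl oxygen and O4 as its hydroxyl oxygen.

B3LYP-D3(BJ)/def2-SVP for energies, geometries and harmonic frequencies alike, ideal gases at 298.15 K and 1 atm each; in this class two molecules meet at the saddle point, and barriers count from the separated molecules.

From electronic to Gibbs free energy a barrier adds three changes: zero-point energy, thermal enthalpy, and entropy times minus the temperature.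

In free energy the barrier of this step reads 22.9 kcal/mol, in electronic energy 11.6 kcal/mol: they differ by the correction, +11.3 kcal/mol.

+11.6 kcal/mol is the entropy term by itself: where two molecules moved and turned freely, one unit does so at the saddle point, and the rest has become vibration.

The class is counted over 58 steps: their median correction is +10.2 kcal/mol, and four in five of them fall between +9.7 kcal/mol and +12.4 kcal/mol; the step told here lies inside that range.

To estimate a further step of this class, add 10.2 kcal/mol to its electronic barrier and expect to be within 2.2 kcal/mol, as for at least four in five counted steps.

Tried on this step: 11.6 kcal/mol and 10.2 kcal/mol add up to 21.8 kcal/mol; the calculation gives 22.9 kcal/mol: 1.1 kcal/mol off, inside the margin. On the same geometries the more reliable ωB97M-V/def2-TZVP gives this step an electronic barrier of 22.5 kcal/mol.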